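`C[C:3](O)=[O:5].C/[CH:9]=[CH:4]/O`

Two bonds have to be made here: C3-C9 forms and O5-C4 forms. No bond is cut outright. I start from that and read the structures.

The partners are `C[C:3](O)=[O:5]` and `C/[CH:9]=[CH:4]/O`. In the acid, C3 is the carbonyl carbon. It carries a methyl group, a hydroxyl group and the doubly bonded O5. In the enol, C9 carries a methyl group and C4 carries the hydroxyl group. C4 and C9 are joined by a double bond.

The product is `C[C@@:3]1(O)[O:5][C@H:4](O)[C@H:9]1C`. I trace its ring: C3, O5, C4, C9, and back to C3. That is a ring of four atoms, three carbons and one oxygen. C3-O5 drops to a single bond. C4-C9 drops to a single bond as well. Both hydroxyl groups and both methyl groups stay where they were.

At the saddle point the reacting atoms form a ring of four atoms too, the same four labels.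

Now my questions. Where do C9 and C3 stand, and where do O5 and C4 stand, at the reactant end of the stretch in which the bonds change? Where on that stretch does the transition state lie? Which of the two new bonds has come further there? How high is the barrier? And what does the ring look like at the product end?

I need conventions before any number. For the energies, the level is B3LYP-D3(BJ)/def2-SVP in the gas phase and the energies are given in electronic energy, unless something else is named; a barrier is counted from the complex of the two partners. For the bonds, charges are IAO charges and bond orders are Wiberg bond orders in the IAO basis.

I go to the reactant end and look at the two gaps across the four-atom ring. The calculation finds that at 2% of the stretch of the path in which the bonds change the electronic energy at B3LYP-D3(BJ)/def2-SVP in the gas phase is 35.5 kcal/mol above the complex of the two partners, with C3-C9 at 2.32 Å (bond order 0.08), O5-C4 at 2.36 Å (0.02).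

Next I ask how the path is built. As computed, the path has a single stage. That leaves one saddle point to locate.

Where is it? On this path the transition state lies at 45% of the stretch of the path in which the bonds change. Measured on the bonds themselves, judged by how far the bond changes have come, the transition state is early.

Now the two new bonds at that saddle point. Which has come further? In the optimised structure, at the transition state, C3-C9 is further along than O5-C4.

I want a marker for each bond along the stretch. For the carbon-carbon bond, C3-C9 is half changed at 43% of the stretch of the path in which the bonds change. For the carbon-oxygen bond, O5-C4 is half changed at 58% of that stretch.

Now the height. The top of this path corresponds to a barrier in electronic energy above the complex of the two partners at B3LYP-D3(BJ)/def2-SVP in the gas phase that comes to 63.7 kcal/mol. A second energy on the same geometries yields a barrier in electronic energy above the complex of the two partners at ωB97M-V/def2-TZVP//B3LYP-D3(BJ)/def2-SVP in the gas phase that comes to 59.9 kcal/mol.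

What remains is the product end. I look at the same two distances across the ring, and at the energy there. Close to the end of the stretch, at 98% of the stretch of the path in which the bonds change the electronic energy at B3LYP-D3(BJ)/def2-SVP in the gas phase is 23.9 kcal/mol above the complex of the two partners, with C3-C9 at 1.58 Å (bond order 0.92), O5-C4 at 1.56 Å (0.84).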